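In `O=[S@:3]1[CH2:4][CH:9]=[CH:7][C@@H:8](c2ccc(Br)cc2)[O:6]1>>O=[S:3]=[O:6].Brc1ccc(/[CH:8]=[CH:7]\[CH:9]=[CH2:4])cc1`, a para-bromophenyl group sits on C8, which also carries one hydrogen and the ring oxygen O6. As drawn, from left to right, this step is a retro-hetero-Diels-Alder loss of sulfur dioxide from a sultine to a diene.

The reactant `O=[S@:3]1[CH2:4][CH:9]=[CH:7][C@@H:8](c2ccc(Br)cc2)[O:6]1` is a six-membered ring made of S3, C4, C9, C7, C8 and O6. Sulfur S3 is bonded to O6 and to C4, and it also carries a second oxygen outside the ring, drawn with a double bond and bearing no label. S3 is a stereocentre, and so is C8. C4 is a plain methylene with two hydrogens. C9 and C7 bear one hydrogen each and share the one carbon-carbon double bond of the ring. The bromine stands on the benzene ring opposite the carbon joined to C8, and the benzene ring takes no part in the bonds that change.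

Two bonds break, C4-S3 and C8-O6, and the six-membered ring opens at both. C4-C9 rises to a double bond. C7-C8 rises to a double bond as well. C9-C7 drops to a single bond. O6-S3 rises to a double bond.

Two molecules come out. One is sulfur dioxide `O=[S:3]=[O:6]`, in which S3 bears O6 and the unlabelled oxygen. The other is the open-chain diene `[CH2:4]=[CH:9]/[CH:7]=[CH:8]\c1ccc(Br)cc1`, with a terminal methylene at C4 and with C8 bearing the para-bromophenyl group and one hydrogen, drawn cis to the vinyl group across C7-C8.

At the saddle point the reacting atoms form a ring of six atoms, and the transition state is exo.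

The geometries come from B3LYP-D3(BJ)/def2-SVP; the barriers, electronic energies in the gas phase, count from the reactant at its lowest located minimum. Between B3LYP-D3(BJ)/def2-SVP and B3LYP-D3(BJ)/def2-TZVP this step's barrier moves by -4.0 kcal/mol: from 20.9 kcal/mol to 16.9 kcal/mol. Over 78 steps of the class, computed alike, that change has a median of -4.6 kcal/mol; its middle eight tenths run from -5.3 kcal/mol to -3.2 kcal/mol: this step lies inside that span. The barrier at B3LYP-D3(BJ)/def2-SVP with the class's median added came within 1.4 kcal/mol of the barrier at B3LYP-D3(BJ)/def2-TZVP in eight of ten or more of these steps: allow for as much on a next step of the class. For this step the sum is 16.3 kcal/mol and the barrier at B3LYP-D3(BJ)/def2-TZVP 16.9 kcal/mol: 0.6 kcal/mol apart, within the allowance. This step's barrier is better taken from ωB97M-V/def2-TZVP, which on the same geometries gives 27.4 kcal/mol.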